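`C[C:4](=O)[C@@H:8](C)/[C:7](N)=[CH:1]/O`

Look at the ring of atoms in which the bonds change: C1, C7, C4 and C8, a ring of four reacting atoms at the saddle point. You can read the whole step from `C[C:4](=O)[C@@H:8](C)/[C:7](N)=[CH:1]/O>>C[C:4](=O)[C@:7]1(N)[C@@H:1](O)[C@@H:8]1C`.

What does the reactant `C[C:4](=O)[C@@H:8](C)/[C:7](N)=[CH:1]/O` offer? C8 carries a methyl group and the acetyl carbon C4, and it is joined to C7. C7 bears the amino group and is doubly bonded to C1, which carries the hydroxyl group.

What has to happen? C8-C4 breaks, and the acetyl group goes over to the neighbouring carbon as C4-C7 forms. C8-C1 forms as well. C7-C1 drops to a single bond. In the product `C[C:4](=O)[C@:7]1(N)[C@@H:1](O)[C@@H:8]1C` you now find C7, C1 and C8 joined in a ring of three carbons, with the acetyl and amino groups both on C7.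

The saddle point and the minima on either side of it were optimised at B3LYP-D3(BJ)/def2-SVP. Each other level is a single point on those geometries. Here are the questions for you. How high is the barrier of this acetyl shift with ring closure? What does the number do when you change the level? And what does the product end cost?

Before any energy, the convention: unless something else is named, an energy here is an electronic energy at B3LYP-D3(BJ)/def2-SVP in the gas phase, and a barrier is counted from the minimum at the reactant end of the path.

Take the shifts in turn, starting with the level that keeps the same basis set. What happens there? Going from B3LYP-D3(BJ)/def2-SVP to B3LYP/def2-SVP//B3LYP-D3(BJ)/def2-SVP, in electronic energy in the gas phase, moves the barrier, counted from the minimum at the reactant end of the path, by 0.2 kcal/mol, which counts as about the same. And at the other level, with its other basis set? Going from B3LYP-D3(BJ)/def2-SVP to ωB97M-V/def2-TZVP//B3LYP-D3(BJ)/def2-SVP, in electronic energy in the gas phase, moves the barrier, counted from the minimum at the reactant end of the path, by 0.6 kcal/mol, which counts as about the same.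

Now the barriers themselves, which you can set side by side: with the saddle point and the minima on both sides kept as optimised at B3LYP-D3(BJ)/def2-SVP, the barrier in electronic energy above the minimum at the reactant end of the path in the gas phase comes to 67.5 kcal/mol at B3LYP-D3(BJ)/def2-SVP, 67.3 kcal/mol at B3LYP/def2-SVP and 68.1 kcal/mol at ωB97M-V/def2-TZVP.

That leaves the reaction energies, level by level as well. For the geometry's own level the calculation gives a reaction energy of 16.8 kcal/mol in electronic energy between the minima at the two ends of the path at B3LYP-D3(BJ)/def2-SVP in the gas phase. Next you have a reaction energy of 16.4 kcal/mol in electronic energy between the minima at the two ends of the path at B3LYP/def2-SVP//B3LYP-D3(BJ)/def2-SVP in the gas phase. The third entry in your notes is a reaction energy of 15.7 kcal/mol in electronic energy between the minima at the two ends of the path at ωB97M-V/def2-TZVP//B3LYP-D3(BJ)/def2-SVP in the gas phase.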